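`C=C[C:5]#[N+:3][O-:7].CO[C:2]#[CH:4]>>C=C[c:5]1[n:3][o:7][cH:4][c:2]1OC`

`C=C[C:5]#[N+:3][O-:7].COC[C:2]#[CH:4]>>C=C[c:5]1[n:3][o:7][cH:4][c:2]1COC`

The two reactions drawn here belong to one class: read from left to right, each is a 1,3-dipolar cycloaddition of a nitrile oxide to an alkyne.

Both reactions start from the same nitrile oxide, `C=C[C:5]#[N+:3][O-:7]`, in which C5 is triply bonded to N3 and bears a vinyl group, while N3 carries a positive formal charge and is bonded to O7, which carries a negative one. Each partner is a terminal alkyne with the triple bond C2-C4; C4 bears a hydrogen atom and C2 bears the substituent. In both reactions two new bonds form between the molecules, C5-C2 and O7-C4, and no bond breaks. The atoms C5, N3, O7, C4 and C2 then make up a ring of five atoms, in which the drawn triple bonds C5-N3 and C2-C4 each end as ring bonds. The one group that is changed stands on C2, an atom that gains a bond in C5-C2. In the methoxy member, `[CH:4]#[C:2]OC`, the oxygen of a methoxy group is bonded directly to C2. In the methoxymethyl member, `[CH:4]#[C:2]COC`, a methylene carbon stands between C2 and that oxygen. The products are isoxazoles, `C=C[c:5]1[n:3][o:7][cH:4][c:2]1OC` from the methoxy member and `C=C[c:5]1[n:3][o:7][cH:4][c:2]1COC` from the methoxymethyl member, each with the vinyl group on C5, a hydrogen atom on C4 and the varied group on C2.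

For either member a barrier is the height above the separated molecules; no lower barrier is named where the two lie within 1.0 kcal/mol; the barriers are given in electronic energy, in the gas phase; the energies at both levels rest on the geometries optimised at B3LYP-D3(BJ)/def2-SVP. At B3LYP/def2-SVP, the methoxy member has a barrier of 16.3 kcal/mol and the methoxymethyl member one of 15.5 kcal/mol, a gap of 0.8 kcal/mol: too close to call. For the methoxy member the barrier at B3LYP-D3(BJ)/def2-SVP is 11.3 kcal/mol, for the methoxymethyl member it is 9.0 kcal/mol; between the two lies a gap of 2.3 kcal/mol, the methoxymethyl member being the lower. With the change of level the methoxy member's barrier moves by -5.0 kcal/mol and the methoxymethyl member's by -6.5 kcal/mol; with its sign, as the methoxymethyl member's barrier less the methoxy member's, the gap reads -0.8 kcal/mol and then -2.3 kcal/mol: a move of 1.5 kcal/mol. For the 101 pairs counted in this class, which 82 reactions make up, a barrier's move has a median size of 6.1 kcal/mol, a gap's move one of 0.5 kcal/mol, and eight of ten gaps move by no more than 1.0 kcal/mol; the order that is called at B3LYP/def2-SVP, in 51 pairs, stands at B3LYP-D3(BJ)/def2-SVP in 40, is turned round in none and is too close to call in 11; this pair is among those counted. If a further pair of this class is in question, the gap at B3LYP-D3(BJ)/def2-SVP is estimated as the gap at B3LYP/def2-SVP, plus or minus 1.0 kcal/mol in eight cases of ten; the barriers themselves move at least twice as far: 6.1 kcal/mol in the median against 0.5 kcal/mol; none of these numbers says how accurate either level is. Worked on this pair: a move of 1.5 kcal/mol, beyond the allowance of 1.0 kcal/mol; too close to call at B3LYP/def2-SVP, the pair's order is called at B3LYP-D3(BJ)/def2-SVP: the methoxymethyl member has the lower barrier.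

How often such an estimate holds was counted on some computed cases of the class; for further cases it may hold less often.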